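The bonds to be made and broken stand in the labelled reaction `CCOC(=O)[c:2]1[n:7][n:3][cH:9][n:4][n:1]1.[CH:8]#[CH:5]>>CCOC(=O)[C@@:2]12[N:7]=[N:3][C@@H:9]([N:4]=[N:1]1)[CH:5]=[CH:8]2`: C2-C8 and C9-C5 form, and no bond breaks. The step drawn here, read from left to right, is a Diels-Alder reaction of an azine with an alkyne. The azine `CCOC(=O)[c:2]1[n:7][n:3][cH:9][n:4][n:1]1` is a six-membered ring of four nitrogen atoms and two carbon atoms, with C2 and C9 opposite each other and the nitrogen pairs N7, N3 and N1, N4 between them. C2 bears an ethyl ester group through its carbonyl carbon, and C9 bears one hydrogen. The alkyne `[CH:8]#[CH:5]` is ethyne, with C8 and C5 joined by a triple bond and one hydrogen on each. In the product `CCOC(=O)[C@:2]12[CH:8]=[CH:5][C@H:9]([N:4]=[N:1]1)[N:3]=[N:7]2`, C2 and C9 are the two bridgeheads of a bicyclic skeleton, linked by three bridges of two atoms each: N7 and N3, N1 and N4, C8 and C5. C2 carries four single bonds, to N1, N7, C8 and the ester carbon; C9 carries N3, N4, C5 and its hydrogen. Within the former ring, C2-N1, C2-N7, N4-C9 and N3-C9 each drop to a single bond, while N1-N4 and N7-N3 rise to double bonds. The triple bond C8-C5 becomes a double bond. The two levels differ in how the energy is computed, not in the structures: the geometries are those of B3LYP-D3(BJ)/def2-SVP; all energies are electronic energies in the gas phase; by reaction energy is meant the difference between the separate, relaxed molecules of the two sides. From B3LYP/def2-SVP to B3LYP-D3(BJ)/def2-SVP this step's reaction energy goes from -40.0 kcal/mol to -46.5 kcal/mol, a shift of -6.5 kcal/mol. For this class (182 counted steps), the median shift is -8.8 kcal/mol, with eight of ten between -11.0 kcal/mol and -6.9 kcal/mol; this step, one of those counted, lies over that span. For a further step in this class, take 8.8 kcal/mol off the value at B3LYP/def2-SVP, and the result estimates that step's reaction energy at B3LYP-D3(BJ)/def2-SVP, with a margin of 2.2 kcal/mol, that span's farthest reach from its median; that margin is on the change of level alone. For this step the rule yields -40.0 kcal/mol less 8.8 kcal/mol, that is -48.8 kcal/mol; the value computed at B3LYP-D3(BJ)/def2-SVP is -46.5 kcal/mol; the two values lie 2.3 kcal/mol apart, outside the margin; the rule aside, 6.5 kcal/mol separates the value at B3LYP/def2-SVP from the value at B3LYP-D3(BJ)/def2-SVP.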